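Let us start with what stands on the board. The diene is `FC(F)(F)[C:9]([CH:2]=[CH2:6])=[CH2:3]`: a chain of four carbons, C3, C9, C2 and C6, with methylene ends at C3 and C6. The trifluoromethyl group hangs on C9, one of the two inner carbons, and C2 carries only a hydrogen. The partner is `O=C1OC(=O)[CH:5]=[CH:7]1`, a ring of five atoms in which the double bond C7-C5 is flanked on each side by a carbonyl group, with the ring oxygen joining the two carbonyl carbons.

Which bonds must change? C6-C7 forms and C3-C5 forms, and a new ring closes. Within the diene, C6-C2 drops to a single bond, C9-C3 drops to a single bond, and C2-C9 rises to a double bond. In the anhydride, C7-C5 drops to a single bond. The whole step on the exo path is written `FC(F)(F)[C:9]([CH:2]=[CH2:6])=[CH2:3].O=C1OC(=O)[CH:5]=[CH:7]1>>O=C1OC(=O)[C@@H:5]2[CH2:3][C:9](C(F)(F)F)=[CH:2][CH2:6][C@H:7]12`. The anhydride is the same at both of its reacting carbons, so the fork is only one of approach: we call one path exo, leading to `O=C1OC(=O)[C@@H]2CC(C(F)(F)F)=CC[C@H]12`, and the other endo, leading to `O=C1OC(=O)[C@@H]2CC=C(C(F)(F)F)C[C@H]12`. The products as drawn are mirror images, and both enantiomers form on each of the two paths. In both, the reacting atoms form a ring of six atoms at the transition state.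

What would one say from the structures alone? The forecaster reasoned that the carbonyl groups of the anhydride could overlap with the inner carbons C2 and C9 in the endo arrangement, and it reasoned that this contact should stabilise that transition state. The forecaster thought that the trifluoromethyl group would get in the way of neither approach. It also argued that the same group would weaken what the diene can offer to that contact. The forecaster expected that the endo path would have the lower barrier.

Before any energy we fix our convention: what follows is electronic energy at ωB97M-V/def2-TZVP on geometries from B3LYP-D3(BJ)/def2-SVP in the gas phase wherever nothing else is named, with each barrier counted from the separated molecules. On the barriers, the blind forecast that the endo path would have the lower barrier does not hold: the barrier in electronic energy above the separated molecules at ωB97M-V/def2-TZVP//B3LYP-D3(BJ)/def2-SVP in the gas phase on the exo path, 14.4 kcal/mol, and that on the endo path, 13.7 kcal/mol, are about the same.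

Now we follow each path to its saddle point and ask how long the two new bonds are there. On the exo path, C3-C5 at the exo transition state, 2.25 Å, is shorter than C6-C7, 2.30 Å. On the endo path, C6-C7 at the endo transition state, 2.26 Å, and C3-C5, 2.26 Å, are about the same. Setting the paths side by side at one bond, C6-C7 at the exo transition state, 2.30 Å, is longer than that bond at the endo transition state, 2.26 Å.

How far have these bonds come? A word on the yardstick: bond orders are Wiberg bond orders in the IAO basis, at B3LYP-D3(BJ)/def2-SVP. By that yardstick, C3-C5 and C6-C7 are about equally far along at the exo transition state, and likewise C3-C5 and C6-C7 are about equally far along at the endo transition state. As for the place of the saddle point along the way, the transition state is early in both paths. Beyond that, the two paths are about the same in the C3-C5 distance, the mean share of their change in bond order that the two forming bonds have made and the synchronicity, all at the transition state.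

What lies at the end of each path? For the products the calculation finds that the reaction energy in electronic energy between the separate, relaxed molecules of the two sides at ωB97M-V/def2-TZVP//B3LYP-D3(BJ)/def2-SVP in the gas phase on the endo path, -49.6 kcal/mol, is lower than that on the exo path, -48.3 kcal/mol. Since enantiomers are equal in energy, this gap can only come from the conformers computed.

We come back to the fork itself and to the gap between the two barriers: the barrier in electronic energy above the separated molecules at ωB97M-V/def2-TZVP//B3LYP-D3(BJ)/def2-SVP in the gas phase of the endo path and that of the exo path lie 0.7 kcal/mol apart, which counts as about the same. At the level of the geometries themselves, the barrier in electronic energy above the separated molecules at B3LYP-D3(BJ)/def2-SVP in the gas phase on the exo path, 7.6 kcal/mol, is higher than that on the endo path, 6.4 kcal/mol. For the fork as we have drawn it, the endo path and the exo path lie too close to name a winner.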